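Here is your molecule: `CC(C)c1c[c:5]([CH:2](C)C)[c:7](-[c:4]2[cH:1]cc(N3C[C@H](CO)OC3=O)c[c:8]2[F:10])[cH:9]c1`. Behind energies and geometries stands the neural network potential OrbMol v2. Start at the hydroxymethyl arm, the far end of the drawing. It hangs on a stereocentre of a five-membered ring, and that ring holds a nitrogen, an oxygen and a carbonyl carbon. Walk through the nitrogen and you step onto a benzene ring. Cross that ring straight over, from the carbon bearing the nitrogen to the carbon opposite it, and you reach C4. The bond C4-C7 joins this ring to the other benzene ring, whose carbon opposite C7 carries an isopropyl group. That single bond is the part that moves. The step is a biaryl-type turn through the plane. What flanks the bond? Next to the axis, C8 bears a fluorine, C1 bears a hydrogen, C5 bears a branched alkyl carbon and C9 bears a hydrogen. The drawing leaves several things open, and you can take them in turn. Which edge meets which as the rings pass? At the saddle point C8 faces C9 and C1 faces C5. How do the rings travel? The twist of one ring against the other moves from about 75° through 2° at the saddle to about 65°. At the transition state the torsion angle C8-C4-C7-C5 comes to 178°. What meets what on each edge? On the edge where C8 faces C9, the closest contact at the transition state is F10···H9 at 1.91 Å. At the saddle point, where C1 meets C5, H1···H2 is down to 1.68 Å. Does the bond itself give way? C4-C7 is 1.49 Å in the form it leaves, 1.51 Å in the transition state and 1.49 Å in the form it reaches. The angle C8-C4-C7 moves from 122° through 125° in the transition structure to 122°. The potential stands in for ωB97M-V/def2-TZVPD. Now turn to the energies. Gas-phase electronic energy is meant, counted from the starting minimum. What does the passage cost you? The turn takes a barrier of 14.4 kcal/mol. The path was followed from a single starting conformer. And where do you finish? The end minus the start comes to 0.0 kcal/mol, and the two count as level. A second flat form, C8 beside C5, was left out.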